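Hydrogen member, then nitro member, as drawn: `C[SiH:5](C)[CH2:6][C:7](c1ccccc1)=[O:8]>>C[SiH:5](C)[O:8][C:7](c1ccccc1)=[CH2:6]` and `C[SiH:5](C)[CH2:6][C:7](c1ccc([N+](=O)[O-])cc1)=[O:8]>>C[SiH:5](C)[O:8][C:7](c1ccc([N+](=O)[O-])cc1)=[CH2:6]`.

The pair shown is made of two reactions of a single class: from left to right as drawn, a 1,3-shift of a silyl group from carbon to oxygen each time.

The single change between the two: the ring carbon across from the one bonded to C7 carries a hydrogen atom in the hydrogen member and a nitro group in the nitro member. On the left-hand side of each reaction stands a ketone: C7 is double-bonded to O8 and bears the ring, and its other neighbour is the methylene carbon C6, which carries the dimethylsilyl group through Si5. On the right-hand side stands an isomer of that molecule: Si5 is bonded to O8, O8 is singly bonded to C7, and C6 is a methylene end doubly bonded to C7. In both members, the new bond on the right-hand side is Si5-O8, and Si5-C6 is gone. C6-C7 rises to a double bond. C7-O8 drops to a single bond. On both sides of the nitro member, the nitro group stands on neither an atom whose bonds change nor a neighbour of one: its ring carbon lies across the ring from the carbon bonded to C7.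

Right-hand side less left-hand side, taken between the reactant and the product, each at its lowest located minimum: that is either member's reaction energy; structures are not part of the comparison: reactants and products are those optimised at B3LYP-D3(BJ)/def2-SVP for both levels; lower means further towards the negative; at 1.0 kcal/mol or less apart, two reaction energies are too close to call; neither the kind of energy nor the medium changes: each number is an electronic reaction energy in the gas phase. The hydrogen member's reaction energy at B3LYP-D3(BJ)/def2-SVP amounts to -5.8 kcal/mol, the nitro member's to -8.1 kcal/mol, so that the nitro member lies 2.3 kcal/mol lower. At ωB97M-V/def2-TZVP, -8.0 kcal/mol is computed as the reaction energy of the hydrogen member, -9.5 kcal/mol as that of the nitro member; the difference comes to 1.5 kcal/mol, and the lower value belongs to the nitro member. The difference, the nitro member's reaction energy less the hydrogen member's, is what a formal exchange would cost or give: the nitro member's reaction forwards together with the hydrogen member's backwards. From B3LYP-D3(BJ)/def2-SVP to ωB97M-V/def2-TZVP, -2.2 kcal/mol is the shift of the hydrogen member's reaction energy and -1.4 kcal/mol that of the nitro member's; that takes the difference from -2.3 kcal/mol to -1.5 kcal/mol: a change of 0.8 kcal/mol. For 196 pairs from 185 reactions of the class, a pair's difference changes by a median of 0.6 kcal/mol, against 1.6 kcal/mol for a reaction energy alone, both as sizes; in eight pairs out of ten the change is 1.2 kcal/mol or less; a lower member can be named at B3LYP-D3(BJ)/def2-SVP in 145 pairs: at ωB97M-V/def2-TZVP the same member is lower in 129, the other in none, and the call is too close in 16; this pair is part of that count. On a further pair from this class, the difference at B3LYP-D3(BJ)/def2-SVP is kept as the estimate at ωB97M-V/def2-TZVP, with 1.2 kcal/mol either way covering eight cases out of ten; the lower member stays the lower in 129 of 145 pairs that can be ranked; for a single reaction energy the median shift is 1.6 kcal/mol, two times the difference's 0.6 kcal/mol or more; agreement between the two settings is counted; the accuracy of either level is a separate matter. Held against that rule, this pair's difference changes by 0.8 kcal/mol, within the rule's 1.2 kcal/mol; the nitro member stays the lower member, at B3LYP-D3(BJ)/def2-SVP and at ωB97M-V/def2-TZVP.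

How often such an estimate holds was counted on some computed cases of the class; for further cases it may hold less often.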